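Cyclopropyl member: `C[C:1]([CH3:5])=[CH:2]/[CH:4]=[N:7]/C1CC1>>C[C:1](=[CH2:5])/[CH:2]=[CH:4]\[NH:7]C1CC1`

4-(trifluoromethyl)phenyl member: `C[C:1]([CH3:5])=[CH:2]/[CH:4]=[N:7]/c1ccc(C(F)(F)F)cc1>>C[C:1](=[CH2:5])/[CH:2]=[CH:4]\[NH:7]c1ccc(C(F)(F)F)cc1`

The pair shown is made of two reactions of a single class: each time, from left to right as drawn, a [1,5] sigmatropic shift of hydrogen from a methyl group, cis to the imine carbon and facing the lone pair of nitrogen, to the nitrogen of a 1-azadiene, giving a dienamine.

One change separates the two reactions: the group on N7. The cyclopropyl member has a cyclopropyl ring there, and the 4-(trifluoromethyl)phenyl member has a benzene ring with a trifluoromethyl group on the ring carbon opposite the one bonded to N7. Left-hand side, for each member: one molecule, an imine. N7 is double-bonded to C4, C4 is joined to C2, C2 is double-bonded to C1, and C1 carries two methyl groups, one of which is C5 with H5 on it. Right-hand side, for each member: one molecule, a dienamine, with the former H5 now on N7 and C5 a terminal methylene on C1. Reading the bonds across, for both members at once: H5-N7 forms and H5-C5 breaks. C5-C1 rises to a double bond, and C2-C4 rises to a double bond. C1-C2 drops to a single bond, and C4-N7 drops to a single bond. Placement of the changed group, worth keeping straight: in both members a ring carbon of the group is bonded directly to N7, on the left-hand side and on the right-hand side, and N7 is an atom whose bonds change. The trifluoromethyl group of the 4-(trifluoromethyl)phenyl member sits across the ring from that carbon, on no atom whose bonds change and next to none.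

Lower means more negative or less positive, and a lower member is named only where the two differ by more than 1.0 kcal/mol; right-hand side less left-hand side, taken between the reactant and the product, each at its lowest located minimum: that is either member's reaction energy; the structures of reactants and products were optimised once, at B3LYP-D3(BJ)/def2-SVP, and their harmonic frequencies come from that level too; neither the level nor the medium changes: each number is a reaction energy at B3LYP-D3(BJ)/def2-SVP in the gas phase; the conditions behind a free energy are an ideal gas at 1 atm for each molecule, and 298.15 K.

In electronic energy the reaction energy of the cyclopropyl member is 6.0 kcal/mol and that of the 4-(trifluoromethyl)phenyl member 1.2 kcal/mol; the difference comes to 4.8 kcal/mol, and the lower value belongs to the 4-(trifluoromethyl)phenyl member.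

Taken in free energy, the reaction energy is 6.9 kcal/mol in the cyclopropyl member's case and 1.6 kcal/mol in the 4-(trifluoromethyl)phenyl member's; the difference comes to 5.3 kcal/mol, and the lower value belongs to the 4-(trifluoromethyl)phenyl member.

The difference, the 4-(trifluoromethyl)phenyl member's reaction energy less the cyclopropyl member's, is itself a reaction energy: that of a formal exchange, the 4-(trifluoromethyl)phenyl member's reaction run forwards and the cyclopropyl member's run backwards.

The shifts from electronic energy to free energy are +0.9 kcal/mol (the cyclopropyl member) and +0.4 kcal/mol (the 4-(trifluoromethyl)phenyl member); the difference was -4.8 kcal/mol and becomes -5.3 kcal/mol: a change of 0.5 kcal/mol.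

The count for this class covers 146 pairs built from 120 reactions: one reaction energy shifts by 1.1 kcal/mol and a pair's difference by 0.5 kcal/mol (median sizes); in eight pairs out of ten the difference changes by 0.9 kcal/mol at most; a lower member is named in electronic energy in 95 pairs; in free energy that member stays lower in 80, gives way in none, and the call is too close in 15; the pairs counted for the class include this pair.

In the case of one more pair from this class, carry the difference in electronic energy over unchanged; eight times out of ten the difference in free energy lies within 0.9 kcal/mol of that; the ranking is kept in 80 of 95 ranked pairs; single reaction energies are shifted at least twice as much, 1.1 kcal/mol against 0.5 kcal/mol in the median; the 0.9 kcal/mol reflects how the differences scatter, not how accurate the harmonic treatment is.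

In this pair the difference changes by 0.5 kcal/mol, within the rule's 0.9 kcal/mol; the ranking is the same both times: the 4-(trifluoromethyl)phenyl member lies lower in electronic energy and in free energy.

How often such an estimate holds was counted on some computed cases of the class; for further cases it may hold less often.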